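On seeing the two structures, the forecaster thought of a cycloaddition in which a two-atom nitrogen-oxygen unit would add across the ends of a four-carbon diene. As drawn, `[CH2:8]=[CH:4][C:5](=[CH2:1])Cl` and `C[N:9]=[O:2]` combine to `C[N:9]1[CH2:8][CH:4]=[C:5](Cl)[CH2:1][O:2]1`, a six-membered ring that holds one nitrogen and one oxygen next to each other. Two new bonds are needed: C8-N9 forms and C1-O2 forms. In the drawn structures C4-C5 rises to a double bond, while C8-C4 drops to a single bond, C5-C1 drops to a single bond and N9-O2 drops to a single bond. The chlorine stands on C5, next to C1, and C8 is the end of the unsubstituted vinyl arm.

The forecaster reasoned that the nitrogen-oxygen double bond would be weak and polarized. It reasoned that a pair of strong new bonds to carbon would be won in exchange, so that the nitroso compound should react readily. The forecaster assumed that turning the diene into the shape needed for ring closure would cost only a small amount of energy. It thought that the chlorine would deactivate the diene slightly. A low barrier was therefore expected. For the geometry, the forecaster argued that nitrogen would bond more tightly than oxygen to its carbon end, and that oxygen would attack late. In the forecaster's view C8 would be the more nucleophilic end of the diene, because it is remote from the chlorine, but this is probably mistaken, as lone-pair donation from the chlorine normally gives that role to C1. The carbon-nitrogen distance was expected to be the shorter of the two at the saddle point, and the carbon-oxygen distance was expected to be considerably longer. The forecaster judged that forming bonds of such length would mean an early transition state.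

Now to the calculation. For naming the two molecules, partner A is `[CH2:8]=[CH:4][C:5](=[CH2:1])Cl`, which bears C1, C4, C5 and C8, and partner B is `C[N:9]=[O:2]`, which bears O2 and N9. The reacting atoms form a ring of six atoms at the transition state, which is of the exo kind, and the optimised saddle point has a single imaginary frequency of 399i cm-1. The geometry comes before any energy. At nitrogen, the optimised structure shows a C8-N9 distance of 1.93 Å at the transition state. The forecast of 2.15 Å for C8-N9 came out 0.22 Å too long. The oxygen end of the ring is described by a C1-O2 distance of 2.30 Å. On this second distance, the forecast of 2.35 Å for C1-O2 came out 0.05 Å too long, which counts as a hit.

An energy needs a convention: energies are given in electronic energy at M06-2X/def2-TZVP//B3LYP-D3(BJ)/def2-SVP in the gas phase, unless something else is named, and a barrier is counted from the separated molecules. Splitting the climb into its parts, the calculation finds 21.4 kcal/mol of electronic energy to distort partner A into its transition-state shape at B3LYP-D3(BJ)/def2-SVP in the gas phase. Partner B takes 2.7 kcal/mol of electronic energy to distort partner B into its transition-state shape at B3LYP-D3(BJ)/def2-SVP in the gas phase. Set against these two costs is an electronic interaction energy of -12.0 kcal/mol between the two distorted partners at the transition state at B3LYP-D3(BJ)/def2-SVP in the gas phase. On the geometry's own level the result is a barrier in electronic energy above the separated molecules at B3LYP-D3(BJ)/def2-SVP in the gas phase that comes to 12.2 kcal/mol. With the refined energies the step has a barrier in electronic energy above the separated molecules at M06-2X/def2-TZVP//B3LYP-D3(BJ)/def2-SVP in the gas phase that comes to 21.9 kcal/mol. The blind forecast of 11.0 kcal/mol for the barrier in electronic energy above the separated molecules at M06-2X/def2-TZVP//B3LYP-D3(BJ)/def2-SVP in the gas phase came out 10.9 kcal/mol too low.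

What remains is the place of the saddle point along the path. For the quantities that answer this, the charges are IAO charges and the bond orders are of Wiberg's kind, in the IAO basis, at B3LYP-D3(BJ)/def2-SVP. At the nitrogen end, C8-N9 has covered 48% of the way to its product bond order at the transition state. At the oxygen end, C1-O2 has covered 28% of the way to its product bond order. For the pair, the two forming bonds have made 38% of their change in bond order on average. As for the position, the blind forecast that the transition state would be early holds: the saddle point is early.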